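Which bonds have to be made, and which broken, in `CCC/[C:9](C)=[S+:6]/[O-:8].COC(=O)C[C:5]#[CH:7]>>CCC[C@:9]1(C)[S:6][O:8][C:5](CC(=O)OC)=[CH:7]1`?

As drawn, from left to right, this step is a 1,3-dipolar cycloaddition of a sulfine (a thiocarbonyl oxide) to an alkyne. This sulfine has two forms, and this step starts from the one with the larger group on carbon across from the oxygen; its barrier and reaction energy count from that form alone.

C9-C7 and O8-C5 have to form, and no bond has to break. C9-S6 drops to a single bond. C7-C5, a triple bond in the alkyne, is a double bond in the product.

What stands at the reacting atoms of the sulfine `CCC/[C:9](C)=[S+:6]/[O-:8]`? C9 carries a methyl group and a propyl group and is double-bonded to S6. S6 bears a positive formal charge, and O8, bound to S6, bears a negative one.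

What stands at the reacting atoms of the alkyne `[CH:7]#[C:5]CC(=O)OC`? C7 is a terminal carbon with one hydrogen. C5 carries a methylene group, which is joined to the carbonyl carbon of a methyl ester.

What does the product `CCC[C@@:9]1(C)[CH:7]=[C:5](CC(=O)OC)[O:8][S:6]1` look like? Its ring has five atoms: C9, S6, O8, C5 and C7, in that order. It carries no formal charges. C9 is a stereocentre, bearing the methyl group, the propyl group, S6 and C7.

Nothing was optimised in a solvent model: the gas-phase geometries are kept, and the energy in such a model is computed on them as they are; all barriers rest on electronic energies from B3LYP-D3(BJ)/def2-SVP; each barrier stands above the separated molecules.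

The barrier of this step is 11.7 kcal/mol in the gas phase, 16.0 kcal/mol in a conductor-like polarizable continuum model of acetonitrile, a shift of +4.3 kcal/mol with the change of medium.

Among the steps counted for the class, 695 in all, the median of the shifts is +3.1 kcal/mol, and +1.5 kcal/mol to +4.2 kcal/mol is the span of eight in ten; this step belongs to those counted and lies above that span.

When a further step of the class is taken up, its barrier in the gas phase plus 3.1 kcal/mol stands for the one in the conductor-like model of acetonitrile, plus or minus 1.6 kcal/mol, the farthest that the span runs from its median; the margin is as wide as the shift scatters in the class and says nothing of a model's accuracy; more than half of the median shift is margin here (1.6 kcal/mol of 3.1 kcal/mol): the direction carries to a further step, the size much less so.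

Worked through for this step, 11.7 kcal/mol plus 3.1 kcal/mol equals 14.8 kcal/mol, and the calculation in the conductor-like model of acetonitrile has 16.0 kcal/mol, a distance of 1.2 kcal/mol, inside the margin; had nothing been added, 4.3 kcal/mol would lie between the two; a step past the span's end nearer the median may still be inside the margin, which goes by the longer side. The def2-SVP basis is too small for the bonds of oxidised sulfur. On the same geometries the more reliable ωB97M-V/def2-TZVP gives this step a gas-phase barrier of 22.0 kcal/mol.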